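What do you see at the reacting atoms when you read the reaction as drawn, `CC(C)[C:8](C)=[C:6]=O.FC(F)C[CH:1]=[O:4]>>CC(C)[C@:8]1(C)[C:6](=O)[O:4][C@H:1]1CC(F)F`? As drawn, from left to right, this step is a [2+2] cycloaddition of a ketene with a carbonyl compound to a beta-lactone. Start with the left-hand molecule, `C[C:8](=[C:6]=O)C(C)C`. Its C8 carries a methyl group and an isopropyl group, and it bears no hydrogen. C8 is double-bonded to C6, and C6 is double-bonded in turn to an oxygen atom that has no label, so C6 has two double bonds and no other substituent. Now take the partner, `[O:4]=[CH:1]CC(F)F`, an aldehyde. Its C1 carries one hydrogen and a side chain of two carbons: a methylene group attached to C1, then a carbon bearing two fluorines and a hydrogen. C1 is double-bonded to O4, and O4 carries nothing else. Which atoms meet? Read the labels across the arrow. C8 ends up bonded to C1, so C8-C1 forms. O4 ends up bonded to C6, so C6-O4 forms. You have two new bonds, then, each joining an atom of the ketene to an atom of the aldehyde. And what becomes of the double bonds? C8-C6 drops to a single bond, and C1-O4 drops to a single bond. The oxygen on C6 that has no label keeps its double bond. What is new in the product, `CC(C)[C@:8]1(C)[C:6](=O)[O:4][C@H:1]1CC(F)F`? You now have a ring of four atoms, C8, C6, O4 and C1, with a carbonyl group at C6. C8 now bears four carbon substituents, and C1 bears a hydrogen, the side chain, O4 and C8. Geometries from B3LYP-D3(BJ)/def2-SVP; on them electronic energies in the gas phase, barriers from the separated molecules. The barrier of this step: 25.2 kcal/mol at M06-2X/def2-TZVP; 23.8 kcal/mol at ωB97M-V/def2-TZVP; the move, -1.4 kcal/mol. That move has a median of -0.9 kcal/mol in its class (357 steps computed alike) and runs from -1.3 kcal/mol to 0.0 kcal/mol in eight of ten: this step lies under the lower end of that span. A next step of this class computed alike: its barrier at M06-2X/def2-TZVP plus the class's median, give or take 0.9 kcal/mol, is what to expect at ωB97M-V/def2-TZVP: it held in eight of ten or more of these steps. Tried on this step: 24.3 kcal/mol expected, 23.8 kcal/mol found at ωB97M-V/def2-TZVP: off by 0.5 kcal/mol, inside the allowance.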